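Question: for the step `C(#C[CH2:1][OH:6])C[CH:7]=[O:5]>>C(#C[CH:1]=[O:6])C[CH2:7][OH:5]`, how high is the barrier, and what does the transition state look like?

The forecaster could see the two drawn structures, the list of changing bonds, the level and the medium; it could see no energy, no length and no bond order. The reactant `[O:5]=[CH:7]CC#C[CH2:1][OH:6]` carries a hydroxyl group on C1 and an aldehyde group at C7, and between these two carbons stand a triple bond and a methylene group. In the product `[O:6]=[CH:1]C#CC[CH2:7][OH:5]` the roles are exchanged. C1-H1 breaks and C7-H1 forms. O6-H6 breaks and O5-H6 forms. O6-C1 rises to a double bond, and C7-O5 drops to a single bond. The six reacting atoms C1, H1, C7, O5, H6 and O6 form a ring at the transition state.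

On the barrier, the forecaster reasoned that the rigid triple bond would keep C1 and C7 apart, so that the alkyne carbons would have to bend severely to close the ring. The forecaster argued that a joint transfer of two hydrogens between an alcohol and a carbonyl group should be demanding where no metal or acid assists. It reasoned that both costs would add to the barrier. On the position, the forecaster assumed a reaction close to thermoneutral through a nearly symmetric ring, so it expected a central transition state with H6 shared almost equally between the two oxygens. The forecaster thought that a proton between oxygens would run slightly ahead of a hydride between carbons, so it expected H6 to stand a shade closer to O5 than to O6.

The energies at B97-D3/def2-mSVP are enthalpies in the gas phase, each side as the set optimised it: the energies and the saddle point come from the data set of Grambow, Pattanaik and Green, which checked that the motion of the imaginary mode fits the bonds that change and reports no path followed down from the saddle point. Ours, at B3LYP-D3(BJ)/def2-SVP on the set's geometries, are the bond orders (Wiberg, IAO basis), the IAO charges and any energy named at that level.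

At the saddle point the calculation gives C7-H1 at 1.41 Å and O5-H6 at 1.62 Å and C1-H1 at 1.41 Å and O6-H6 at 1.03 Å at the transition state. For reference, the reactant has O6-H6 measuring 0.98 Å in the reactant, and the product has O5-H6 measuring 0.98 Å in the product. The next question is how much bond each hydrogen keeps and finds. For H1 the calculation gives a C1-H1 bond order of 0.48 at the transition state and a C7-H1 bond order of 0.44. For H6 it gives an O6-H6 bond order of 0.70 and an O5-H6 bond order of 0.16. As shares of the whole change: C1-H1 has made 48% of its change in bond order, and C7-H1 has made 47% of its change in bond order. For the hydrogen between the oxygens: O6-H6 has made 19% of its change in bond order, and O5-H6 has made 18% of its change in bond order. Setting the two hydrogens side by side: C7-H1 is further along than O5-H6 at the transition state, and C1-H1 is further along than O6-H6 at the transition state. The forecaster's guess that the proton would run slightly ahead of the hydride does not hold. Over all four bonds, the four forming and breaking bonds have made 33% of their change in bond order on average at the transition state, and the calculation assigns a synchronicity of 0.71 at the transition state.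

The two carbon-oxygen bonds of the ring show an O6-C1 bond order of 1.17 at the transition state and a C7-O5 bond order of 1.55. The hydrogen between the carbons carries a charge of 0.16 e on H1 in the reactant and a charge of 0.07 e on H1 at the transition state.

Now the energies. The calculation gives a barrier above the reactant that comes to 56.0 kcal/mol. Between the two sides it gives a reaction energy of -3.5 kcal/mol. For the way back it gives a 59.5 kcal/mol reverse barrier above the product.

The verdicts, item by item. On the barrier: the blind forecast of 42.0 kcal/mol for the barrier came out 14.0 kcal/mol too low. On the position of the saddle point: the blind forecast that the transition state would be central does not hold: the saddle point is early. On the forming oxygen-hydrogen bond: the blind forecast of 1.18 Å for O5-H6 at the transition state came out 0.44 Å too short. On the breaking one: the forecast of 1.23 Å for O6-H6 came out 0.20 Å too long.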